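The cyclopropyl member is `CC[C:7]#[N+:5][O-:1].C1CC1[C:9]#[CH:6]>>CC[c:7]1[n:5][o:1][cH:6][c:9]1C1CC1`, and the methoxymethyl member is `CC[C:7]#[N+:5][O-:1].COC[C:9]#[CH:6]>>CC[c:7]1[n:5][o:1][cH:6][c:9]1COC`. As drawn, from left to right, either reaction is a 1,3-dipolar cycloaddition of a nitrile oxide to an alkyne.

One group separates the two members, and it stands on C9. The cyclopropyl member has there a three-membered carbon ring, bonded to C9 through one of its carbons; the methoxymethyl member has a methylene carbon bonded to C9, then an oxygen atom, then a methyl group. The nitrile oxide is the same in both reactions: an ethyl group sits on C7, C7-N5 is a triple bond, N5 bears a formal positive charge, and O1, bonded to N5, bears a formal negative charge. Each alkyne is terminal, with a hydrogen atom on C6 and a triple bond C9-C6. Two bonds form in both reactions, C7-C9 and O1-C6, and no bond breaks as drawn. C9, the atom bearing the changed group, is one end of the new bond C7-C9. C7-N5 and C9-C6 remain bonds between the same atoms, each now a ring bond and no longer a triple bond. Each product is an isoxazole, a ring of five atoms in the sequence O1, N5, C7, C9, C6, with the ethyl group on C7 and a hydrogen atom on C6.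

The barriers are given in electronic energy, in the gas phase; two barriers that lie 1.0 kcal/mol or less apart count as too close to call; for either member a barrier is the height above the separated molecules; one set of geometries, from B3LYP-D3(BJ)/def2-SVP, serves both levels. At M06-2X/def2-TZVP one finds a barrier of 19.8 kcal/mol for the cyclopropyl member and of 16.7 kcal/mol for the methoxymethyl member: the methoxymethyl member has the lower barrier, by 3.1 kcal/mol. For the cyclopropyl member the barrier at ωB97M-V/def2-TZVP is 16.4 kcal/mol, for the methoxymethyl member it is 13.7 kcal/mol; between the two lies a gap of 2.7 kcal/mol, the methoxymethyl member being the lower. The cyclopropyl member's barrier moves by -3.4 kcal/mol from M06-2X/def2-TZVP to ωB97M-V/def2-TZVP, the methoxymethyl member's by -3.0 kcal/mol; with its sign, as the methoxymethyl member's barrier less the cyclopropyl member's, the gap reads -3.1 kcal/mol and then -2.7 kcal/mol: a move of 0.4 kcal/mol. Over 343 counted pairs, made of 235 reactions of this class, by size, the median move is 3.1 kcal/mol for a barrier and 0.2 kcal/mol for a gap, and eight gaps of ten move by 0.5 kcal/mol or less; of the 170 pairs whose gap is called at M06-2X/def2-TZVP, the order at ωB97M-V/def2-TZVP is the same in 153, the reverse in none and too close to call in 17; this pair is among those counted. Where a further pair of the class comes in, the gap at ωB97M-V/def2-TZVP is estimated as the gap at M06-2X/def2-TZVP, plus or minus 0.5 kcal/mol in eight cases of ten; a single barrier is another matter: its median move, 3.1 kcal/mol, is at least twice the gap's, 0.2 kcal/mol; how true either level is lies outside these numbers. Worked on this pair: a move of 0.4 kcal/mol, within the allowance of 0.5 kcal/mol; the methoxymethyl member has the lower barrier at M06-2X/def2-TZVP and at ωB97M-V/def2-TZVP alike: the order holds.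

How often such an estimate holds was counted on some computed cases of the class; for further cases it may hold less often.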